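On seeing the two structures, the forecaster thought of a cyano group that would hop from nitrogen to carbon. We write the step on the board as `N#[C:8][N:5](N)[C:1](O)=[CH2:7]>>N#[C:8][CH2:7]/[C:1](O)=[N:5]/N`, with the reactant `N#[C:8][N:5](N)[C:1](O)=[CH2:7]` on one side and the product `N#[C:8][CH2:7]/[C:1](O)=[N:5]/N` on the other.

What do the drawings alone tell us? In the reactant C8, the carbon of the cyano group, is bonded to N5. N5 also bears an amino group and is bonded to C1. C1 bears the hydroxyl group and is doubly bonded to the methylene carbon C7. Between the two drawings N5-C8 breaks and C7-C8 forms. C7-C1 drops to a single bond, and C1-N5 rises to a double bond. The reacting atoms N5, C1, C7 and C8 form a ring of four atoms at the transition state.

Now the forecaster's reasoning, briefly. The forecaster pictured C8 as a bridge between N5 and C7 at the saddle point, and it reasoned that both partial bonds should therefore be long. It thought that the hydroxyl and amino groups would push electron density toward C7, and that this should help C7 to attack the cyano carbon. The forecaster judged the product to be the more stable side, so it expected the step to release energy. Even so, it reasoned that a shift through a four-membered arrangement would be costly, because the migrating carbon would have to bond to two centres at once. The release of energy should, it argued, pull the transition state toward the reactant side, but the forecaster concluded that the two stretched bonds of a bridged shift would be alike. It therefore expected a central transition state.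

We turn to the saddle point itself, geometry before energies. The calculation gives 1.49 Å for N5-C8 and 1.92 Å for C7-C8 at the transition state. Before we talk of bond orders, a word on what they mean here: the charges are IAO charges and the bond orders are of Wiberg's kind, in the IAO basis, at B3LYP-D3(BJ)/def2-SVP on the data set's geometries. For the two bonds drawn as forming and breaking the calculation gives an N5-C8 bond order of 0.85 at the transition state and a C7-C8 bond order of 0.50. For the two bonds of the backbone it gives a C7-C1 bond order of 1.16 and a C1-N5 bond order of 1.38. On each bond's share of its change: N5-C8 has made 28% of its change in bond order, and C7-C8 has made 48% of its change in bond order. On the pair as a whole: the two forming and breaking bonds have made 38% of their change in bond order on average. The charges in the four-membered ring come out as 0.12 e on C8, -0.44 e on C7 and -0.06 e on N5.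

Next we need energies, and for them a convention: the level is B3LYP-D3/TZVP in the gas phase and the energies are given in electronic energy, unless something else is named; a barrier is counted from the reactant as the data set optimised it on its own. The energies are the RGD1 data set's own, at B3LYP-D3/TZVP; the set assigned the saddle point to this reaction with a trained classifier and reports no path followed from it at a DFT level; bond orders and charges are ours, at B3LYP-D3(BJ)/def2-SVP on the data set's geometries. The data set lists this step in the opposite direction: the side told here as the reactant is the one that it lists as the product, and the barrier told here is counted from the data set's own energies of the saddle point and of that side.

How high is the saddle point? The calculation gives a barrier in electronic energy at B3LYP-D3/TZVP in the gas phase (above the reactant as the data set optimised it on its own) that comes to 43.2 kcal/mol. Between the two sides it gives a -22.3 kcal/mol reaction energy in electronic energy at B3LYP-D3/TZVP in the gas phase (between the molecules of the two sides, each as the data set optimised it on its own). For the way back it gives a reverse barrier in electronic energy at B3LYP-D3/TZVP in the gas phase (above the product as the data set optimised it on its own) that comes to 65.5 kcal/mol.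

We go through the items one at a time. On the barrier: the blind forecast of 34.0 kcal/mol for the barrier in electronic energy at B3LYP-D3/TZVP in the gas phase (above the reactant as the data set optimised it on its own) lies 9.2 kcal/mol under the calculated value. On the breaking bond: the blind forecast of 1.90 Å for N5-C8 at the transition state is 0.41 Å longer than the calculated value. On the forming bond: the forecast of 2.20 Å for C7-C8 is 0.28 Å longer than the calculated value. On the character of the transition state: the blind forecast that the transition state would be central does not hold: this is an early transition state.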